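Start with what the forecaster could see, and what not. It had the two structures, `N=C=N/C=C\N` and `[H]/N=C1\N=CC1N`, the list of bonds that change, and the question. It had no number from any calculation.

What do the drawings tell you? With labels the reaction is `N=[C:9]=[N:5]/[CH:4]=[CH:7]\N>>[H]/N=[C:9]1\[N:5]=[CH:4][CH:7]1N`. C9 is the middle carbon of the cumulated unit and is joined to N5. N5 is joined to C4, and C4 to C7, the carbon that bears the amino group. The two ends of this chain of four atoms meet: C7-C9 forms, and a ring of four atoms closes. In the drawings C4-C7 drops to a single bond, C4-N5 rises to a double bond, and N5-C9 drops to a single bond.

How did the forecaster get from there to a barrier? The forecaster reasoned that this is an electrocyclic closure of four electrons. It expected the two end carbons to twist out of the plane before the new bond could be established. It also expected the small ring to make the closure costly. Against that, the forecaster thought that the cumulated unit would give up little conjugation on bending. It thought that the lone pair of the amino group could donate into the developing orbital on C7. The forecaster concluded that the barrier should lie above that of an easy pericyclic closure but below that of an all-carbon closure of the same ring size.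

And the look of the transition state? The forecaster judged that the reaction should be close to thermoneutral or somewhat endothermic. From this it inferred that the saddle point would come neither early nor late, with the new bond partly formed.

Now the calculation, geometry first. At the saddle point it gives a C7-C9 distance of 2.03 Å at the transition state, and at the end of the closure a C7-C9 distance of 1.55 Å at the product end of the path. A word on terms: by bond order is meant the Wiberg bond order in the IAO basis, by charge the IAO charge, at B3LYP-D3(BJ)/def2-SVP. The calculation finds C7-C9 with a bond order of 0.44 at the transition state, and C7-C9 has covered 45% of the way to its product bond order. Around the ring it gives C4-C7 with a bond order of 1.29, C4-N5 with a bond order of 1.40 and N5-C9 with a bond order of 1.38. As for the course of the path, along the path the bonds change in one stage.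

How high is the climb? A convention comes in here: what follows is electronic energy at ωB97M-V/def2-TZVP on geometries from B3LYP-D3(BJ)/def2-SVP in the gas phase wherever nothing else is named, with each barrier counted from the minimum at the reactant end of the path. The calculation gives a barrier of 55.5 kcal/mol in electronic energy above the minimum at the reactant end of the path at ωB97M-V/def2-TZVP//B3LYP-D3(BJ)/def2-SVP in the gas phase. For the whole step it gives a reaction energy of 13.2 kcal/mol in electronic energy between the minima at the two ends of the path at ωB97M-V/def2-TZVP//B3LYP-D3(BJ)/def2-SVP in the gas phase.

Take the verdicts item by item. On the length of the new bond, the blind forecast of 2.05 Å for C7-C9 at the transition state came out 0.02 Å too long, which counts as a hit. On the place of the saddle point, the blind forecast that the transition state would be central holds: this is a central transition state. On the energy, the blind forecast of 31.0 kcal/mol for the barrier in electronic energy above the minimum at the reactant end of the path at ωB97M-V/def2-TZVP//B3LYP-D3(BJ)/def2-SVP in the gas phase came out 24.5 kcal/mol too low.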